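The step as drawn is `CCC[C:5]#[N+:9][S-:4].COC[CH:1]=[CH2:8]>>CCC[C:5]1=[N:9][S:4][CH2:8][C@@H:1]1COC`, and the groups on its reacting atoms can be read straight off it: a propyl group on C5, a methoxymethyl side chain on C1, and nothing but hydrogen on the methylene end C8.

As drawn, from left to right, this step is a 1,3-dipolar cycloaddition of a nitrile sulfide to an alkene.

The left side holds two molecules. The nitrile sulfide `CCC[C:5]#[N+:9][S-:4]` is a row of three atoms, C5, N9 and S4, with a triple bond C5-N9, a formal plus charge on N9 and a formal minus charge on S4. The alkene `[CH2:8]=[CH:1]COC` has its double bond C1-C8 at the end of the chain, and its ether oxygen stands one carbon away from C1, not on it.

The right side holds one molecule, `CCC[C:5]1=[N:9][S:4][CH2:8][C@@H:1]1COC`, a five-membered ring with one sulfur, one nitrogen and three carbons, and it carries no formal charges. Two bonds form: C5-C1 joins the propyl-bearing carbon to the alkene carbon with the side chain, and S4-C8 joins the sulfur to the methylene end. The propyl group and the side chain end up on neighbouring ring carbons. No bond breaks outright as drawn. C1-C8 drops to a single bond, and C5-N9, triple on the left, is drawn double on the right. C1 is a new stereocentre, drawn with one defined configuration.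

The two reaction energies told here are taken between the separate, relaxed molecules of the two sides, as the product side's energy less the reactant side's; the geometries, the harmonic frequencies and the energies all come from one level, B3LYP-D3(BJ)/def2-SVP in the gas phase; throughout this class two molecules become one. For this step the calculation gives a reaction energy of -44.3 kcal/mol in electronic energy and of -40.3 kcal/mol with zero-point energy: its correction is +4.0 kcal/mol. Joining two molecules into one turns part of their free motion into vibrations; each vibration holds zero-point energy even at absolute zero, and the product side carries more of that energy. Over all 22,029 computed steps in which two molecules become one, whatever their class, none larger than 28 non-hydrogen atoms, the median correction is +4.5 kcal/mol, four in five from +3.4 kcal/mol to +5.6 kcal/mol; where no class is known, add 4.5 kcal/mol to the electronic reaction energy and keep a margin of 1.1 kcal/mol. That count is mostly of cycloadditions, though, and a whole class of any kind can lie outside its margin. Counting this class alone, 792 steps give a median correction of +3.8 kcal/mol, four in five between +3.3 kcal/mol and +4.6 kcal/mol; this step's own correction lies inside that range. The reaction energy with zero-point energy of a further step of this class is estimated by its electronic reaction energy plus 3.8 kcal/mol, the margin being 0.8 kcal/mol, that range's farthest reach from its median; both margins are on the correction between the two kinds of energy, neither on the level's own error. The coarser rule, worked on this step, gives -39.8 kcal/mol where the calculation has -40.3 kcal/mol: 0.5 kcal/mol apart, inside the coarser rule's margin of 1.1 kcal/mol. The class's rule on this step: -44.3 kcal/mol plus 3.8 kcal/mol gives -40.5 kcal/mol, 0.2 kcal/mol from the computed -40.3 kcal/mol, inside the class's margin of 0.8 kcal/mol; here the class's rule comes nearer.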